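In `C[S@@:4](=O)[O:5][CH2:2][C:8](c1ccco1)=[CH2:1]>>C[S@:4](=O)([CH2:1][C:8](c1ccco1)=[CH2:2])=[O:5]`, S4 bears a methyl group and a doubly bonded oxygen besides O5, and C8, the middle carbon of the allyl unit, bears a furan ring through the ring carbon next to the furan oxygen. C1 and C2 are methylene carbons.

As drawn, from left to right, this step is a [2,3] rearrangement of an allyl sulfinate to an allyl sulfone.

What is the molecule on the left? In `[CH2:1]=[C:8]([CH2:2][O:5][S@@:4](C)=O)c1ccco1`, O5 links S4 to C2, C2 is singly bonded to C8, and C8 is doubly bonded to the terminal carbon C1. S4 is drawn as a stereocentre, with three atoms bonded to it.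

What is the molecule on the right? In `[CH2:2]=[C:8]([CH2:1][S:4](C)(=O)=[O:5])c1ccco1`, S4 has four atoms bonded to it: the carbon of the methyl group, two doubly bonded oxygens and C1. C1 links S4 to C8, and C2 is now the terminal carbon of the double bond.

Which bonds differ between the two sides? C1-S4 is the new bond, and C2-O5 is lost. C1-C8 drops to a single bond, and C8-C2 rises to a double bond. O5-S4 rises to a double bond, and O5 ends up bonded to S4 alone.

A reaction energy is the difference between the reactant and the product, each at its lowest located minimum; the geometries come from B3LYP-D3(BJ)/def2-SVP and stay the same at both levels; all energies are electronic energies in the gas phase. This step's reaction energy is 4.4 kcal/mol at B3LYP-D3(BJ)/def2-SVP and -11.0 kcal/mol at ωB97M-V/def2-TZVP, a shift of -15.4 kcal/mol; the reaction energy's sign turns between the two levels. Among the 97 steps counted for this class, the shift has a median of -14.6 kcal/mol, eight of ten from -15.5 kcal/mol to -13.5 kcal/mol; this step, one of those counted, lies inside that span. For a further step of this class, take 14.6 kcal/mol off its reaction energy at B3LYP-D3(BJ)/def2-SVP to estimate the one at ωB97M-V/def2-TZVP, usually to within 1.1 kcal/mol (how far the span above reaches from its median); it is the shift's spread that the margin measures: how near either level comes to the true value is another matter. On this step: 4.4 kcal/mol less 14.6 kcal/mol gives -10.2 kcal/mol; the value computed at ωB97M-V/def2-TZVP is -11.0 kcal/mol; the difference, 0.8 kcal/mol, is inside the margin.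

How often such an estimate holds was counted on some computed cases of the class; for further cases it may hold less often.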